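In `C=CC[N+:3](=[CH2:8])[O-:1]` the nitrogen N3 bears a formal positive charge and carries three groups: the allyl group, the oxygen O1 with its formal negative charge, and the methylene carbon C8. In `CC(C)(C)[C:4]#[CH:9]` the terminal carbon C9 holds a hydrogen, while C4 carries the tert-butyl group. The step as drawn is `C=CC[N+:3](=[CH2:8])[O-:1].CC(C)(C)[C:4]#[CH:9]>>C=CC[N:3]1[CH2:8][CH:9]=[C:4](C(C)(C)C)[O:1]1`.

As drawn, from left to right, this step is a 1,3-dipolar cycloaddition of a nitrone to an alkyne.

Two bonds form, C8-C9 and O1-C4, and the product holds a ring of five atoms: N3, C8, C9, C4 and O1. C8-N3 drops to a single bond. C9-C4 is drawn triple in the reactant and double in the product, and the tert-butyl group stays on C4. The formal charges on N3 and O1 are gone from the product, and the allyl group stands outside the new ring. At the saddle point the reacting atoms form a ring of five atoms.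

That saddle point and the minima on both sides were optimised at B3LYP-D3(BJ)/def2-SVP, and every other level in this discussion is a single point on those geometries. What height does the barrier take at the level of the geometry? What do the other levels give for this one saddle point, and what for the reaction energy? By how much does each barrier differ from the reference?

The level is B3LYP-D3(BJ)/def2-SVP in the gas phase and the energies are given in electronic energy, unless something else is named; a barrier is counted from the separated molecules.

The reference for this discussion is a barrier of 5.8 kcal/mol in electronic energy above the separated molecules at B3LYP-D3(BJ)/def2-SVP in the gas phase. The single point that changes only the basis set returns a barrier of 10.9 kcal/mol in electronic energy above the separated molecules at B3LYP-D3(BJ)/def2-TZVP//B3LYP-D3(BJ)/def2-SVP in the gas phase. The one that changes only the functional returns a barrier of 8.5 kcal/mol in electronic energy above the separated molecules at ωB97X-D/def2-SVP//B3LYP-D3(BJ)/def2-SVP in the gas phase. The remaining two single points use a third functional with two basis sets, and they return a barrier of 10.7 kcal/mol in electronic energy above the separated molecules at M06-2X/6-311+G(d,p)//B3LYP-D3(BJ)/def2-SVP in the gas phase and a barrier of 12.3 kcal/mol in electronic energy above the separated molecules at M06-2X/def2-TZVP//B3LYP-D3(BJ)/def2-SVP in the gas phase.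

Now the reaction energies, in the same sequence. The reference here is a reaction energy of -53.4 kcal/mol in electronic energy between the separate, relaxed molecules of the two sides at B3LYP-D3(BJ)/def2-SVP in the gas phase. The single point that changes only the basis set returns a reaction energy of -44.7 kcal/mol in electronic energy between the separate, relaxed molecules of the two sides at B3LYP-D3(BJ)/def2-TZVP//B3LYP-D3(BJ)/def2-SVP in the gas phase, and the one that changes only the functional returns a reaction energy of -58.9 kcal/mol in electronic energy between the separate, relaxed molecules of the two sides at ωB97X-D/def2-SVP//B3LYP-D3(BJ)/def2-SVP in the gas phase. The third functional, with its two basis sets, returns a reaction energy of -52.2 kcal/mol in electronic energy between the separate, relaxed molecules of the two sides at M06-2X/6-311+G(d,p)//B3LYP-D3(BJ)/def2-SVP in the gas phase and a reaction energy of -51.0 kcal/mol in electronic energy between the separate, relaxed molecules of the two sides at M06-2X/def2-TZVP//B3LYP-D3(BJ)/def2-SVP in the gas phase.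

There remain the shifts of the barrier against the reference. Taking the basis set alone, in electronic energy in the gas phase, the change from B3LYP-D3(BJ)/def2-SVP to B3LYP-D3(BJ)/def2-TZVP//B3LYP-D3(BJ)/def2-SVP raises the barrier, counted from the separated molecules, by 5.1 kcal/mol. Taking the functional alone, in electronic energy in the gas phase, the change from B3LYP-D3(BJ)/def2-SVP to ωB97X-D/def2-SVP//B3LYP-D3(BJ)/def2-SVP raises the barrier, counted from the separated molecules, by 2.7 kcal/mol. With the third functional and the first of its basis sets, in electronic energy in the gas phase, the change from B3LYP-D3(BJ)/def2-SVP to M06-2X/6-311+G(d,p)//B3LYP-D3(BJ)/def2-SVP raises the barrier, counted from the separated molecules, by 4.9 kcal/mol. With its second basis set, in electronic energy in the gas phase, the change from B3LYP-D3(BJ)/def2-SVP to M06-2X/def2-TZVP//B3LYP-D3(BJ)/def2-SVP raises the barrier, counted from the separated molecules, by 6.5 kcal/mol.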